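Which bonds change when this bridged ketone gives up carbon monoxide?

Start with what sits at the reacting atoms in the step as drawn, `C[C:1]1=[C:4](C)[C@@H:8]2CC[C@H:5]1[C:2]2=[O:3]>>C[C:1]1=[CH:5]CC[CH:8]=[C:4]1C.[C-:2]#[O+:3]`: the carbonyl carbon C2 carries O3 and is bonded to C5 and C8, each of which bears one hydrogen and one methylene group, and the neighbouring carbons C1 and C4, joined by a double bond, each bear a methyl group.

The step drawn here, read from left to right, is a cheletropic loss of carbon monoxide from a cyclic ketone to a diene.

The left side is a single molecule, a bicyclic ketone in which C2 forms a one-atom bridge. C5 is bonded to C1 and C8 to C4, and the two methylene groups are bonded to each other. C5 and C8 are the two stereocentres of the ketone, and the diene has none. The right side holds two molecules, the diene `C[C:1]1=[CH:5]CC[CH:8]=[C:4]1C` and carbon monoxide `[C-:2]#[O+:3]`. The diene is a six-membered ring. Two bonds break, C8-C2 and C5-C2, and C2 departs with O3. No bond joins two atoms that were apart on the left. C8-C4 rises to a double bond, C1-C5 rises to a double bond, and C4-C1 drops to a single bond between them. C2-O3 rises to a triple bond, drawn with a formal negative charge on C2 and a formal positive charge on O3.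

The comparison is of electronic energies in the gas phase; reaction energies are differences between the separate, relaxed molecules of the two sides; both levels are run on one set of geometries, from B3LYP-D3(BJ)/def2-SVP. From B3LYP-D3(BJ)/def2-SVP to ωB97M-V/def2-TZVP this step's reaction energy goes from 12.9 kcal/mol to 9.4 kcal/mol: the reaction energy shifts by -3.5 kcal/mol. Among the 454 steps counted for this class, the shift has a median of -4.6 kcal/mol, eight of ten from -6.5 kcal/mol to -3.4 kcal/mol; this step, one of those counted, lies inside that span. On a further step of the class, take 4.6 kcal/mol off the value at B3LYP-D3(BJ)/def2-SVP, and the result estimates that step's reaction energy at ωB97M-V/def2-TZVP, give or take 1.9 kcal/mol (how far that span reaches from its median); what the margin covers is the shift's spread among the counted steps, not the error of either level. Worked on this step, 12.9 kcal/mol less 4.6 kcal/mol makes 8.3 kcal/mol; at ωB97M-V/def2-TZVP the calculation gives 9.4 kcal/mol; the two values lie 1.1 kcal/mol apart, inside the margin.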